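How high is the barrier of the step drawn next, and which numbers may be quoted under that name?

The step is `C(Oc1ccc(Cl)cc1[C:2](=[CH2:7])n1ncnc1)CC(C)C.[CH:4]1CCCCC1>>CC(CCOc1ccc(cc1[C:2](n1ncnc1)[CH2:7][CH:4]1CCCCC1)Cl)C`. The substrate holds a benzene ring and a five-membered ring of three nitrogen and two carbon atoms. The cyclohexyl radical is a six-membered carbon ring with one open valence. C2 carries both rings of the substrate, the five-membered one through a nitrogen, and it is doubly bonded to C7, a methylene end. On the benzene ring, the carbon next to the one bonded to C2 holds an ether oxygen with a branched five-carbon chain, and the ring also bears a chlorine. C4 is the radical carbon and bears one hydrogen. Between the two sides, C7-C4 forms and C7-C2 turns into a single bond; in the product, C2 bears the open valence. As drawn, the step is an attack of a carbon radical at the unsubstituted end of a vinyl arene.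

How high is the saddle point of this step? To which kind of energy does the figure belong, and to which zero? For the answer, barriers count from the isolated molecules, as gas-phase electronic energy, except where stated. A neural network potential named OrbMol v2 provided energies and structures. On that footing the step has a barrier of 2.1 kcal/mol above the isolated molecules, in electronic energy. The path was followed from a single initial conformer.

The kind of energy comes next. The treatment of low modes after Grimme gives each vibration an entropy between that of a harmonic oscillator and that of a free rotor, closer to the rotor the softer the vibration, while zero-point energy and enthalpy stay harmonic. Free energy (298 K and 1 atm, low modes after Grimme) instead of electronic energy lifts the barrier measured from the isolated molecules by 15.0 kcal/mol. The step then has a barrier of 17.1 kcal/mol above the isolated molecules, in free energy.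

From which zero is the barrier counted? Two partners offer two: the isolated molecules and the bound pair that they form. From the complex of the two partners the electronic barrier is 6.0 kcal/mol higher than from the separated molecules. The second zero gives a barrier of 8.1 kcal/mol above the complex of both partners, in electronic energy. Its free-energy counterpart is a barrier of 9.7 kcal/mol above the two partners' complex, in free energy.

Where does the step lead? This step has a -28.9 kcal/mol reaction energy between the path's two minima (the zero here is the complex, not the separated molecules), in electronic energy. The potential mimics ωB97M-V/def2-TZVPD. The energy of the separated reactants was raised by four tenths of a kcal/mol, to match DFT on like steps.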